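How high is the barrier to swinging one ring past the other in our two compounds? I will take the drawings one at a time and keep to what each of them offers. Start with `n1(C)cc(n2c(cnc2)c1=O)-c1cc(ccc1Oc1cc[c:1]([c:4](-[c:10]2[c:6](no[c:5]2[CH3:2])[CH3:9])[cH:3]1)[CH3:7])S(=O)(=O)CC`, case A, a benzene ring joined at C4-C10 to an isoxazole, the five-membered ring whose oxygen and nitrogen sit side by side. That benzene ring also holds an ether oxygen leading to a second benzene ring, which in turn carries an ethylsulfonyl group and a fused ring system with a carbonyl group. Next comes `c1(cc[c:15]([CH3:20])[c:13](-[n:14]2[c:16](cc(CNCc3ccccc3)[c:11]2[CH3:19])[CH3:17])[cH:18]1)C`, case B, a benzene ring joined at N14-C13 to the ring nitrogen of a pyrrole, also a five-membered ring. A further methyl group sits on the ring carbon next to C18, and the pyrrole carries a side chain ending in a benzyl group, tied on through a secondary amine. Each shows a biaryl-type turn through the plane. The two share that motion and the ring sizes at the bond, and they part at one atom: the five-membered side of the bond is a ring carbon in case A and a ring nitrogen in case B. The energies and geometries were obtained with a neural network potential named OrbMol v2. Here is what came out, beginning with case A and its flanking positions. Around C4-C10 of case A, C6 bears a methyl group, C5 bears a methyl group, C1 bears a methyl group and C3 bears a hydrogen. Follow those atoms round the turn. Going through the plane brings C1 of case A past C5 and C3 past C6. The geometry along the path reads like this. At the saddle point the twist of one ring against the other of case A comes to 3°; it is about 50° in the first minimum and about 60° in the second minimum. At the transition state the torsion C1-C4-C10-C6 of case A comes to 175°. Now look at the hydrogens on the passing edges. Where C1 of case A passes C5, H7···H2 closes to 2.02 Å in the transition state. Where C3 of case A passes C6, the nearest approach is H3···H9 at 1.93 Å. The bond itself and the angle beside it complete the picture. C4-C10 of case A is 1.48 Å in the first minimum, 1.50 Å at the transition state and 1.48 Å in the second minimum. The angle C4-C10-C5 of case A is 130° in the first minimum, 133° at the transition state and 129° in the second minimum. The measure is gas-phase electronic energy, from the starting form. On that scale the turn costs a barrier of 12.6 kcal/mol for case A. Each barrier comes from one starting conformer only. The end minus the start of case A is 0.7 kcal/mol, too little to call one the lower. The potential approximates ωB97M-V with def2-TZVPD. Case B goes through the same steps in the same order. Of the four atoms beside the axis of case B, C15 bears a methyl group, C18 bears a hydrogen, C16 bears a methyl group and C11 bears a methyl group. At the saddle point C16 of case B faces C18 and C11 faces C15. The twist about N14-C13 of case B reads 11° at the saddle point, against about 85° in the first minimum and about 90° in the second minimum. At the transition state the torsion C16-N14-C13-C15 of case B comes to -177°. Where C16 of case B passes C18, H17···H18 closes to 1.86 Å in the transition structure. On the edge where C11 of case B faces C15, the closest contact at the saddle point is H19···H20 at 1.97 Å. N14-C13 of case B reads 1.44 Å at the saddle, against 1.43 Å in the first minimum and 1.43 Å in the second minimum. The angle C11-N14-C13 of case B moves from 125° through 129° in the transition structure to 125°. The energy account for this turn sets a climb of 35.7 kcal/mol to the saddle point for case B beside a barrier of 33.0 kcal/mol for the way back of case B. Counted from the start, the final form of case B is 2.7 kcal/mol higher. These molecules differ in more than the groups beside the axis. Keep the ether arm of case A and the amine arm of case B in mind when you read the pair together. A single way over the top was computed for each molecule, and more may exist. Now set the two side by side. From case A to case B the barrier goes up by 23.1 kcal/mol.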